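On seeing `C[N+:2](=[CH2:5])[N-:1]C(=O)C(F)(F)F.NC(=O)[CH:9]=[CH2:8]>>C[N:2]1[CH2:5][CH2:8][C@H:9](C(N)=O)[N:1]1C(=O)C(F)(F)F`, the forecaster thought that the trifluoroacetyl group on N1 would pull electron density off that nitrogen. As drawn, from left to right, this step is a 1,3-dipolar cycloaddition of an azomethine imine to an alkene. Partner A is `[CH2:5]=[N+:2](C)[N-:1]C(=O)C(F)(F)F`, which bears N1, N2 and C5, and partner B is `[CH2:8]=[CH:9]C(N)=O`, which bears C8 and C9. The product is drawn with a five-membered ring, and the labels show where it closes: C5 joins C8, and N1 joins C9.

Which ends should meet at the closer distance? The forecaster reasoned, mistakenly, that N1 should be the less nucleophilic end of partner A, and that C5 should be the more nucleophilic one, whereas in an azomethine imine the more nucleophilic end is the terminal nitrogen, here N1. It reasoned that C8, the terminal carbon of partner B, should carry the larger coefficient of the empty orbital. The forecaster concluded that C5 should pair with C8 at the closer distance; N1 would reach for the substituted carbon C9 from farther away.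

What height should the barrier have? The forecaster reasoned that the acyl group should stabilise the dipole, and that partner B should be only modestly activated. From these two points the forecaster inferred a figure for the barrier.

Where on the path should the saddle point lie? The forecaster expected a strongly exothermic reaction. It reasoned that both partners should be largely intact at the saddle point, with long forming bonds and little pyramidalization. The forecaster concluded that the transition state should sit early along the path.

What kind of motion carries the two partners over the saddle point? The optimised structure carries a single imaginary frequency of 318i cm-1. Along the path the bonds change in one stage. C5-C8 makes up 75% of the stretching of the two forming bonds in the imaginary mode, and N1-C9 makes up 25% of the stretching of the two forming bonds in the imaginary mode.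

How long are the forming bonds in that structure? At the carbon end the calculation has C5-C8 at 2.28 Å at the transition state, set against C5-C8 at 1.54 Å at the product end of the path. The blind forecast of 2.20 Å for C5-C8 at the transition state came out 0.08 Å too short, which counts as a hit.

The nitrogen end comes in with N1-C9 at 2.33 Å, beside N1-C9 at 1.48 Å at the product end of the path. The blind forecast of 2.45 Å for N1-C9 at the transition state came out 0.12 Å too long, which counts as a hit.

How high is the climb? Here the level is ωB97M-V/def2-TZVP//B3LYP-D3(BJ)/def2-SVP in the gas phase, energies are told in electronic energy and a barrier is measured from the separated molecules, save where something else is named. The path computed for this step runs through the endo saddle point. In the calculation, with the saddle point and the minima on both sides kept as optimised at B3LYP-D3(BJ)/def2-SVP, the barrier in electronic energy above the separated molecules in the gas phase comes to 5.8 kcal/mol at B3LYP-D3(BJ)/def2-TZVP, 4.7 kcal/mol at PBE0-D3(BJ)/def2-TZVP and 7.2 kcal/mol at ωB97M-V/def2-TZVP. The blind forecast of 14.0 kcal/mol for the barrier in electronic energy above the separated molecules at ωB97M-V/def2-TZVP//B3LYP-D3(BJ)/def2-SVP in the gas phase came out 6.8 kcal/mol too high.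

And the step as drawn, from one side to the other? It comes with a -51.1 kcal/mol reaction energy at ωB97M-V/def2-TZVP//B3LYP-D3(BJ)/def2-SVP in the gas phase, in electronic energy, between the separate, relaxed molecules of the two sides.

What does reaching the saddle geometry cost each partner? The electronic distortion energy of partner A at B3LYP-D3(BJ)/def2-SVP in the gas phase, 22.5 kcal/mol, is larger than that of partner B, 4.3 kcal/mol. Next comes an electronic interaction energy of -26.6 kcal/mol between the two distorted partners at the transition state at B3LYP-D3(BJ)/def2-SVP in the gas phase.

Which pair of frontier orbitals stands closer? Partner A has the HOMO of partner A at -6.7 eV at B3LYP-D3(BJ)/def2-SVP and the LUMO of partner A at -2.2 eV at B3LYP-D3(BJ)/def2-SVP. Partner B has the HOMO of partner B at -6.9 eV at B3LYP-D3(BJ)/def2-SVP and the LUMO of partner B at -1.0 eV at B3LYP-D3(BJ)/def2-SVP. The gap from the HOMO of partner B to the LUMO of partner A at B3LYP-D3(BJ)/def2-SVP, 4.7 eV, is smaller than the gap from the HOMO of partner A to the LUMO of partner B at B3LYP-D3(BJ)/def2-SVP, 5.7 eV.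

Does charge pass between the partners on the way up? By bond order is meant the Wiberg bond order in the IAO basis, by charge the IAO charge, at B3LYP-D3(BJ)/def2-SVP. The computed structure has a net charge of 0.01 e on partner A at the transition state and a net charge of -0.01 e on partner B at the transition state.

How far have the bonds come? Two drawn double bonds must give way as the ring closes: C5-N2 drops to a single bond, and C8-C9 drops to a single bond. The computed structure has C5-N2 with a bond order of 1.44 at the transition state and C8-C9 with a bond order of 1.62. The new bonds stand at C5-C8 with a bond order of 0.32 and N1-C9 with a bond order of 0.20. C5-C8 has covered 30% of the way to its product bond order, and N1-C9 has covered 20% of the way to its product bond order. The two forming bonds have made 25% of their change in bond order on average, with a synchronicity of 0.81 at the transition state. The blind forecast that the transition state would be early holds: the transition state is early.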